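At the reactant end of the path stands the open chain `CC(C)(C)[C:7](=[O:8])[N-:4][N+:6]#[C:3]c1ccccc1Cl`, and no bond has started to change. A tert-butyl group stands on C7. C7 carries a double bond to O8 and a single bond to N4, which bears a formal negative charge. N4 is joined to N6, which bears a formal positive charge, and N6 is joined by a triple bond to C3. C3 carries a benzene ring with a chlorine atom ortho to the point of attachment.

The reaction as drawn is `CC(C)(C)[C:7](=[O:8])[N-:4][N+:6]#[C:3]c1ccccc1Cl>>CC(C)(C)[c:7]1[o:8][c:3](-c2ccccc2Cl)[n:6][n:4]1`. The step drawn here, read from left to right, is a ring closure of an N-acyl nitrile imine to a 1,3,4-oxadiazole.

The two atoms that meet are O8 and C3. The one new bond drawn is C3-O8, and it closes a ring of O8, C3, N6, N4 and C7. No drawn bond breaks in this step. The product `CC(C)(C)[c:7]1[n:4][n:6][c:3](-c2ccccc2Cl)[o:8]1` holds a five-membered ring. Within that ring, N4-C7 rises to a double bond, C7-O8 drops to a single bond, and C3-N6 is drawn triple in the reactant and double in the product. N4 and N6 stay joined to each other, so the two nitrogen atoms stand side by side in the ring. Neither the tert-butyl group nor the chlorinated benzene ring joins the new ring; each stays a substituent on it, the former on C7 and the latter on C3.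

Two conventions carry through everything below. Unless something else is named, an energy here is an electronic energy at B3LYP-D3(BJ)/def2-SVP in the gas phase and a barrier is counted from the minimum at the reactant end of the path. The charges are IAO charges and the bond orders are of Wiberg's kind, in the IAO basis.

Where does the transition state lie? The transition state lies at 33% of the stretch of the path in which the bonds change. The atoms to look at are C3 and O8: once 33% of the stretch of the path in which the bonds change lies behind, the electronic energy at B3LYP-D3(BJ)/def2-SVP in the gas phase has come to 6.9 kcal/mol above the minimum at the reactant end of the path; C3-O8 measures 2.27 Å (bond order 0.23).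

How far has the bond change come at this saddle point? Judged by how far the bond change has come at the transition state, 18% (under 40% early, over 60% late), the transition state is early; the per cent of the stretch says where it lies on the way, which is another measure.

How high is the barrier for this ring closure? The calculation finds a barrier that comes to 6.9 kcal/mol above the minimum at the reactant end of the path, in electronic energy at B3LYP-D3(BJ)/def2-SVP in the gas phase. Beside it stands a barrier that comes to 5.3 kcal/mol above the minimum at the reactant end of the path, in electronic energy at ωB97M-V/def2-TZVP//B3LYP-D3(BJ)/def2-SVP in the gas phase.

The path has a single stage. By what point has C3-O8 made half of its change? C3-O8 has made half of its change by 64% of the stretch of the path in which the bonds change.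

Once again the bond to look at is C3-O8: once 76% of the stretch of the path in which the bonds change lies behind, the electronic energy at B3LYP-D3(BJ)/def2-SVP in the gas phase has come to 2.6 kcal/mol below the minimum at the reactant end of the path; C3-O8 measures 1.76 Å (bond order 0.71).

The point at 76% of that stretch is not the path's end: its energy stands 25.8 kcal/mol above the minimum at the product end of the path. The calculation gives the step a -28.4 kcal/mol reaction energy between the minima at the two ends of the path, in electronic energy at B3LYP-D3(BJ)/def2-SVP in the gas phase. This step's reaction energy is better taken from ωB97M-V/def2-TZVP, which on the same geometries gives -38.5 kcal/mol.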